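How high is the barrier when the ring at the edge of this molecule starts to move? Begin with the drawing, and hold the question until you have read it.

`CC1(C)[C@]2(CC[C@H](C)CC2)S[C:4]([N:9]2[CH2:2][CH2:3][N:8]([CH3:1])[CH2:7][CH2:6]2)=[N:5]1`

The origin of both geometries and energies is OrbMol v2 (a neural network potential).

Read it from the left. A carbon bearing a pair of methyl groups sits in a ring that also holds sulfur, C4 and N5, with a double bond joining C4 to N5. The next carbon of that ring is shared with a cyclohexane ring, which carries a methyl group of its own at the far side. Now go to C4. It holds N9, and N9 belongs to a piperazine ring. From N9 the ring runs along C2 and C3 on one side, along C6 and C7 on the other, and the arms meet at N8, which carries the methyl group C1.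

Which part moves? Follow the path C3-C2-N9-C6-C7-N8, which lies inside the piperazine ring. The spiro unit rides on C4 as a single block at the end of the N9-C4 bond.

What happens here is a piperazine ring passing out of its chair.

Where does the methyl group C1 stand at the outset? In the chair, C1 on N8 is equatorial. What shape does the ring reach? The two minima are a chair and a twist-boat. What does N9 do, with C4 attached to it? The total of the bond angles around N9 goes from about 350° in the chair to 359° in the transition state and to about 360° in the twist-boat. And N8, at the opposite end of the ring? The sum of the three bond angles at N8 goes from about 330° in the chair to 330° at the transition state and to about 335° in the twist-boat. Does the link to the sulfur ring stay still? N9-C4 turns as well on the way. The departure from flat about N9-C4 measures about 10° at the saddle.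

Now return to the opening question.

Counting starts at the starting form, with gas-phase electronic energy, except where stated.

The ring makes a climb of 8.0 kcal/mol in electronic energy to the saddle point. Counted at the temperature of the thermal correction, the same step carries a free energy barrier of 8.0 kcal/mol at 298 K (low modes after Grimme).

The path was followed from one initial conformer.

Where does the end form sit? Counted from the start, the final form is 6.6 kcal/mol higher in electronic energy. In free energy at 298 K, the end minus the start is 6.2 kcal/mol. The twist-boat then faces 1.4 kcal/mol in electronic energy for the reverse step.

The potential stands in for ωB97M-V in def2-TZVPD.

And what of the rest of the journey?

This is the first leg of a ring inversion; the way on to the other chair was not computed.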